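The ring in which the bonds change holds five atoms at the transition state of the step `C/[N:3]=[N+:4](\C)[N-:1]c1ccc(Br)cc1.FC(F)(F)[C:9]#[CH:8]>>C[N:3]1[N:4](C)[N:1](c2ccc(Br)cc2)[C:9](C(F)(F)F)=[CH:8]1`: N1, N4 and N3 from the nitrogen chain, C8 and C9 from the alkyne. The first partner, `C/[N:3]=[N+:4](\C)[N-:1]c1ccc(Br)cc1`, is an open chain of three nitrogens with N4 in the centre. N3 stands at one end, carries a methyl group and is drawn with a double bond to N4. N4 carries the second methyl group and the formal positive charge. N1 stands at the other end, carries the formal negative charge and bears a phenyl ring with bromine para to N1; N4-N1 is drawn as a single bond. The other partner, `[CH:8]#[C:9]C(F)(F)F`, has a triple bond between C8 and C9. C8 is the terminal carbon and carries the hydrogen, and C9 carries the trifluoromethyl group. The two ends of the chain are different, and so are the two alkyne carbons, so two orientations can be drawn for the meeting of the partners. The product `C[N:3]1[CH:8]=[C:9](C(F)(F)F)[N:1](c2ccc(Br)cc2)[N:4]1C` is the one with N3 on C8 and N1 on C9. Walking round its five-membered ring from N3 gives N4, N1, C9, C8 and back to N3. Two bonds form, N3-C8 and N1-C9. N3-N4 drops to a single bond, and C8-C9 drops to a double bond, the one double bond in the ring as drawn. N4-N1 is drawn single on both sides. The formal charges of the chain are gone in the drawn product, where each nitrogen has three single bonds. The two methyl groups, the bromophenyl group and the trifluoromethyl group remain on the atoms that carried them. How high is the barrier to this ring closure?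

Each number in a solvent rests on single points at the gas-phase geometries, in electronic energy at B3LYP-D3(BJ)/def2-SVP, and is set against the gas phase; the barrier is counted from the complex of the two partners; up to 0.5 kcal/mol counts as about the same. For the closure through N3-C8 and N1-C9, the calculation gives a barrier of 16.1 kcal/mol in the gas phase. In acetonitrile the conductor-like model lowers the barrier by 0.1 kcal/mol and SMD lowers it by 0.4 kcal/mol: both count as about the same as in the gas phase. In toluene the conductor-like model leaves the barrier unchanged to the tenth of a kcal/mol and SMD lowers it by 0.4 kcal/mol: both count as about the same as in the gas phase. Acetonitrile and toluene leave the barrier about where the other does, 0.1 kcal/mol apart, both in the conductor-like model. By charge is meant the IAO charge. The labelled atoms are N1, N3 and N4 of the nitrogen chain and C8 and C9 of the alkyne; at them N3-C8 and N1-C9 form, N3-N4 drops to a single bond and C8-C9 drops to a double bond. At the transition state the labelled atoms bear 0.20 e less charge, signs aside, than at the reactant end of the path. Of every 100 steps computed alike whose labelled atoms bear over 0.10 e less charge, signs aside, at the transition state, acetonitrile in the conductor-like model lowers the barrier in 31, leaves it about the same in 37 and raises it in 32: this step is one of the 37 with about the same barrier; in SMD acetonitrile leaves this step's barrier about the same.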